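Look first at what sits on the reacting carbons. In the diene `[CH2:2]=[CH:8]/[CH:1]=[CH:3]\Cl` the chlorine stands on C3, while the other terminus, C2, is a plain methylene end. In the dienophile `[CH2:4]=[C:7](Cl)C(=O)OC` the carbon C7 carries both a chlorine and the ester group, and C4 is again a methylene end. Which bonds must change? C2-C7 forms and C3-C4 forms. The ring that closes in the product `COC(=O)[C@@:7]1(Cl)[CH2:2][CH:8]=[CH:1][C@H:3](Cl)[CH2:4]1` has six atoms. C8-C1 rises to a double bond, and each of C2-C8, C1-C3 and C7-C4 drops to a single bond.

What would you say about the energies with only these drawings in hand? The forecaster reasoned that the ester group and the chlorine next to it make the dienophile reactive toward this diene. It reasoned that the chlorine-bearing terminus and the fully substituted carbon to be built would push the barrier somewhat above the simplest case of this type. The reaction energy was expected to be strongly negative, since two pi bonds would be traded for two sigma bonds, and the forecaster thought that the substituted product would gain a bit less than the parent.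

Now to the numbers, and you need a convention: what follows is electronic energy at ωB97M-V/def2-TZVP on geometries from B3LYP-D3(BJ)/def2-SVP in the gas phase wherever nothing else is named, with each barrier counted from the separated molecules. For the saddle point, an endo ring of six reacting atoms with the ester carbonyl s-cis to the dienophile's reacting double bond, the calculation finds a barrier of 23.7 kcal/mol in electronic energy above the separated molecules at ωB97M-V/def2-TZVP//B3LYP-D3(BJ)/def2-SVP in the gas phase. On the height of that climb: the blind forecast of 19.0 kcal/mol for the barrier in electronic energy above the separated molecules at ωB97M-V/def2-TZVP//B3LYP-D3(BJ)/def2-SVP in the gas phase was 4.7 kcal/mol too low. For the whole step you get a reaction energy of -49.4 kcal/mol in electronic energy between the separate, relaxed molecules of the two sides at ωB97M-V/def2-TZVP//B3LYP-D3(BJ)/def2-SVP in the gas phase. The blind forecast of -38.0 kcal/mol for the reaction energy in electronic energy between the separate, relaxed molecules of the two sides at ωB97M-V/def2-TZVP//B3LYP-D3(BJ)/def2-SVP in the gas phase was 11.4 kcal/mol too high.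

From where else can you count? The two partners form a complex, and starting there the same saddle point shows a barrier of 25.6 kcal/mol in electronic energy above the complex of the two partners at ωB97M-V/def2-TZVP//B3LYP-D3(BJ)/def2-SVP in the gas phase. At the level of the geometry itself, counted from the complex of the two partners the barrier in electronic energy at B3LYP-D3(BJ)/def2-SVP in the gas phase is 4.7 kcal/mol higher than counted from the separated molecules. Keep basis-set superposition in mind: with a double-zeta basis, partners that sit close use each other's basis functions, so the complex and the saddle point both come out a few kcal/mol too low relative to the separated molecules.

What do other levels make of the same structures? Side by side, on the geometries optimised at B3LYP-D3(BJ)/def2-SVP, the saddle point's and those of the minima on both sides, the barrier in electronic energy above the separated molecules in the gas phase comes to 15.7 kcal/mol at B3LYP-D3(BJ)/def2-SVP, 23.1 kcal/mol at M06-2X/def2-TZVP, 21.3 kcal/mol at ωB97X-D/def2-SVP, 25.9 kcal/mol at ωB97X-D/def2-TZVP and 23.7 kcal/mol at ωB97M-V/def2-TZVP. Does a surrounding medium move the climb? For the two models of acetonitrile, going from the gas phase to a conductor-like polarizable continuum model of acetonitrile at B3LYP-D3(BJ)/def2-SVP, in electronic energy, moves the barrier, counted from the separated molecules, by 0.0 kcal/mol, which counts as about the same, and going from the gas phase to the SMD (solvation model based on density) continuum model of acetonitrile at B3LYP-D3(BJ)/def2-SVP, in electronic energy, moves the barrier, counted from the separated molecules, by 0.5 kcal/mol, which counts as about the same. For toluene, going from the gas phase to the SMD (solvation model based on density) continuum model of toluene at B3LYP-D3(BJ)/def2-SVP, in electronic energy, moves the barrier, counted from the separated molecules, by 0.1 kcal/mol, which counts as about the same.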